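`C[C@@H:3]1[CH:6]=[C:7](C(F)(F)F)[CH2:9][O:4][C:8]1=O`

Bonds made and broken in this step, by label. C3-C8 and C9-O4 break. Nothing forms between atoms that start out unconnected, so everything made here is made on atoms already joined: C3-C6 rises to a double bond, C7-C9 rises to a double bond, O4-C8 rises to a double bond, and C6-C7 drops to a single bond.

The step as drawn: `C[C@@H:3]1[CH:6]=[C:7](C(F)(F)F)[CH2:9][O:4][C:8]1=O>>C/[CH:3]=[CH:6]\[C:7](C(F)(F)F)=[CH2:9].O=[C:8]=[O:4]`

As drawn, from left to right, this step is a retro-hetero-Diels-Alder loss of carbon dioxide from a 3,6-dihydro-2-pyranone to a diene.

Now read the structures. The reactant is a six-membered ring. Going round it: C3, C6, C7, C9, O4, C8, and back to C3. C3 carries the methyl group and one hydrogen. C6 carries one hydrogen and is double-bonded to C7, which carries the trifluoromethyl group. C9 is a methylene joined to O4, and C8 is the carbonyl carbon. Both breaking bonds are ring bonds, and they sit on either side of the O4-C8 link, so the ring comes apart into two pieces. C8 leaves with O4 and its carbonyl oxygen as carbon dioxide. The four carbons C3, C6, C7 and C9 stay connected as a chain, with the methyl group on one end, C9 as the methylene end at the other, and the trifluoromethyl group on C7.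

Questions to carry along the path. How high is the barrier? Where does the transition state lie? Do the bonds change together or one after the other?

Conventions for everything below: energies are given in electronic energy at B3LYP-D3(BJ)/def2-SVP in the gas phase, unless something else is named, and a barrier is counted from the minimum at the reactant end of the path. Also, bond orders are Wiberg bond orders in the IAO basis.

Keep an eye on the two breaking bonds, since those are the ones with a length and a bond order to follow. Start near the beginning of the stretch. 4% into the stretch of the path in which the bonds change, the electronic energy at B3LYP-D3(BJ)/def2-SVP in the gas phase stands at 18.9 kcal/mol above the minimum at the reactant end of the path; C3-C8 is 1.54 Å long (bond order 0.91), C9-O4 is 1.63 Å long (0.84).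

Next, the top of the path. In the calculation, the climb to the transition state comes out as a 47.0 kcal/mol barrier in electronic energy above the minimum at the reactant end of the path at B3LYP-D3(BJ)/def2-SVP in the gas phase. Right beside it stands a 52.5 kcal/mol barrier in electronic energy above the minimum at the reactant end of the path at ωB97M-V/def2-TZVP//B3LYP-D3(BJ)/def2-SVP in the gas phase.

Where is that top? The transition state lies at 50% of the stretch of the path in which the bonds change. Judged by how far the bond changes have come, the transition state is central.

On to the question of together or in sequence. Along the path the bonds change in one stage. Which of the two breaking bonds has come further at the transition state? C9-O4 is further along than C3-C8 at the transition state. And where does each one reach the middle of its change? C9-O4 reaches half of its change at 41% of the stretch of the path in which the bonds change, and C3-C8 reaches half of its change at 55% of that stretch.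

Past the transition state, look again at the same two bonds, now with carbon dioxide and the chain coming apart. 97% into the stretch of the path in which the bonds change, the electronic energy at B3LYP-D3(BJ)/def2-SVP in the gas phase stands at 22.5 kcal/mol above the minimum at the reactant end of the path; C3-C8 is 2.38 Å long (bond order 0.08), C9-O4 is 2.39 Å long (0.03). At 97% of that stretch the path is not yet at its end: the energy there lies 23.8 kcal/mol above the minimum at the product end of the path. The step as a whole has a reaction energy in electronic energy between the minima at the two ends of the path at B3LYP-D3(BJ)/def2-SVP in the gas phase that comes to -1.3 kcal/mol.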